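Start with `Clc1cccc([N:3]=[N+:6]=[N-:5])c1`. N3 is the nitrogen bonded to the chlorophenyl ring, N6 stands in the middle of the chain with a formal positive charge, and N5 is the terminal nitrogen with a formal negative charge and no substituent. The partner is `C[C:1]#[C:9]c1ccoc1`. Its triple bond joins C1, which carries a methyl group, to C9, which carries a furan ring.

What do these two molecules make? The step as drawn is `Clc1cccc([N:3]=[N+:6]=[N-:5])c1.C[C:1]#[C:9]c1ccoc1>>C[c:1]1[n:5][n:6][n:3](-c2cccc(Cl)c2)[c:9]1-c1ccoc1`. Two bonds form, N3-C9 and N5-C1: the nitrogen bearing the chlorophenyl ring meets the carbon bearing the furan ring, and the terminal nitrogen meets the carbon bearing the methyl group. In the product, `Cc1nnn(-c2cccc(Cl)c2)c1-c1ccoc1`, the three nitrogens and the two former alkyne carbons make up a five-membered ring. As drawn, from left to right, this step is a 1,3-dipolar cycloaddition of an azide to an alkyne.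

How high is the barrier at the level that found the structures? The saddle point and the minima on both sides were optimised at B3LYP-D3(BJ)/def2-SVP in the gas phase, and every other level here is a single point on those geometries. Energies are given in electronic energy at B3LYP-D3(BJ)/def2-SVP in the gas phase and a barrier is counted from the separated molecules, unless something else is named. The calculation arrives at a barrier of 13.3 kcal/mol at B3LYP-D3(BJ)/def2-SVP in the gas phase, in electronic energy, above the separated molecules.

What do the other levels give on those geometries? Taking the basis set next, the same geometries carry a barrier of 16.8 kcal/mol at B3LYP-D3(BJ)/def2-TZVP//B3LYP-D3(BJ)/def2-SVP in the gas phase, in electronic energy, above the separated molecules. With a second functional on that basis set, those geometries carry a barrier of 21.8 kcal/mol at ωB97X-D/def2-TZVP//B3LYP-D3(BJ)/def2-SVP in the gas phase, in electronic energy, above the separated molecules.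

And the energy of the whole step? The level of the geometries has a reaction energy of -68.3 kcal/mol at B3LYP-D3(BJ)/def2-SVP in the gas phase, in electronic energy, between the separate, relaxed molecules of the two sides. Single points on those geometries bring a reaction energy of -61.2 kcal/mol at B3LYP-D3(BJ)/def2-TZVP//B3LYP-D3(BJ)/def2-SVP in the gas phase, in electronic energy, between the separate, relaxed molecules of the two sides. With the second functional, the same geometries have a reaction energy of -68.3 kcal/mol at ωB97X-D/def2-TZVP//B3LYP-D3(BJ)/def2-SVP in the gas phase, in electronic energy, between the separate, relaxed molecules of the two sides.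

How far does each of these levels stand from the barrier at the geometries' own level? For the basis set, in electronic energy in the gas phase, the change from B3LYP-D3(BJ)/def2-SVP to B3LYP-D3(BJ)/def2-TZVP//B3LYP-D3(BJ)/def2-SVP raises the barrier, counted from the separated molecules, by 3.5 kcal/mol. For the second functional, in electronic energy in the gas phase, the change from B3LYP-D3(BJ)/def2-SVP to ωB97X-D/def2-TZVP//B3LYP-D3(BJ)/def2-SVP raises the barrier, counted from the separated molecules, by 8.5 kcal/mol.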